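How high is the barrier for this step? Let us read the drawing first, and then come back to that number.

`[CuH:3]<-1<-2(<-[CH2:1]=[CH:4]1C[C@@H](C1CCCCC1)Nc1cc(C)ccc1C)<-[P](C)(CC[P]2(C)C)C>>[Cu:3]<-1(<-[P](C)(C)CC[P]1(C)C)[CH2:1][CH2:4]C[C@H](Nc1c(C)ccc(C)c1)C1CCCCC1`

What happens here is the shift of a hydride from copper to the inner carbon of a bound alkene. Cu3 carries the hydride H3 and holds the alkene C1-C4 side-on, with C1 as the end carbon and C4 as the inner one. In the starting complex Cu3 bears bis(dimethylphosphino)ethane. From C4 a chain runs on to a cyclohexyl group and an amine nitrogen with a dimethylphenyl ring, and these groups keep their bonds throughout. As drawn, C4-H3 forms while Cu3-H3 and Cu3-C4 break. In the drawn product Cu3 sits on C1, and C1-C4 is a single bond inside an alkyl chain.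

The neural network potential OrbMol v2 yielded the structures and energies; the potential was trained to reproduce ωB97M-V/def2-TZVPD, and geometries and energies carry a correction from a small network, which learned at that level from related steps but from none that leave copper on the end carbon.

The drawing leaves some questions open. Which way round does the metal and hydride pair add across the alkene? The drawing set the direction of addition, the calculation did not choose it, and the direction with Cu3 on C4 is not part of this account. Was another site of the molecule tested? No other reactive group of the molecule was tried. Which spin state applies? The complex was treated as a singlet at all three points.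

How do the bonds look along the way? Cu3-H3 is 1.59 Å at the start and 1.61 Å at the transition state. Cu3-C4 is 2.16 Å at the start and 2.10 Å in the transition state. C4-H3 is 1.66 Å at the saddle point. At the start C4-C1 is 1.36 Å, at the transition state 1.42 Å. Bond lengths at the end are not given, as too few were checked.

Now back to the student's question, with the energies in hand.

Gas-phase electronic energy is meant, measured from the starting minimum.

The answer is a climb of 11.7 kcal/mol to the saddle point.

The path began from one starting conformer.

The end lies 17.1 kcal/mol below the start, and the step carries a barrier of 28.8 kcal/mol for the way back. Electronic energies contain no zero-point energy, while a hydrogen moves in this step.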